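Look at this reaction with me: `C1CN(C)CCC21O[C@@H](OC2)[C:1]#[CH:9].[N-:6]=[N+:4]=[N:7]Cc1ccc(F)cc1>>C12(O[C@@H](OC1)[c:1]1[n:7]([n:4][n:6][cH:9]1)Cc1ccc(F)cc1)CCN(CC2)C`. The forecaster thought that neither partner was strongly activated. As drawn, the step is a cycloaddition of an azide to a terminal alkyne that gives the 1,5-triazole. In the drawn product you can read off two new bonds, C9-N6 and C1-N7.

What barrier would you write down from those structures? The forecaster judged the acetal carbon on the alkyne to be mildly electron-withdrawing, which should help slightly. The forecaster assumed that the benzyl group would act much like a simple alkyl group. It judged the fluorine too remote to matter. The forecaster concluded that an unactivated pair should set the base of the barrier.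

What would come on top of that base? The forecaster reasoned that the partners would give up weak contacts on reaching the transition state, and that this would add to the barrier. It reasoned that the meeting of the benzyl group and the dioxolane ring would add a bit more.

And the geometry? The forecaster expected both forming bonds to be long at the saddle point. The forecaster reasoned that the two substituted atoms would meet at C1-N7, so that bond should be the longer one. The forecaster argued that the unencumbered ends C9 and N6 should approach more closely.

Now let us turn to the calculation. Energies and structures are those of OrbMol v2, which is a neural network potential. The potential approximates ωB97M-V with def2-TZVPD. A small network trained on like steps at the potential's target DFT level corrected geometries and energies alike. Numbers mean gas-phase electronic energy, measured from the two partners' complex.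

How high is the barrier, then? You get a 22.0 kcal/mol barrier. The blind forecast of 25.0 kcal/mol for the barrier lay 3.0 kcal/mol too high. And the energy balance of the whole step? The computation finds a -72.5 kcal/mol reaction energy from one end of the path to the other. Only one starting conformer and arrangement of the partners was followed.

Now the bonds. Bond orders (Wiberg) and charges are from GFN2-xTB. How far have the two new bonds come at the transition state? You find a C9-N6 bond order of 0.29 at the transition state and a C1-N7 bond order of 0.25. And the bonds of the partners? The same structure shows a C9-C1 bond order of 2.59, an N7-N4 bond order of 1.48 and an N4-N6 bond order of 2.06. For comparison, the product has C9-N6 at 1.36 Å at the product end and a C1-N7 distance of 1.35 Å at the path's end.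

Now the distances at the transition state. Take C9-N6: the computed structure shows a C9-N6 separation of 2.12 Å at the saddle. The guess of 2.12 Å for C9-N6 was right to the printed digit. What about the contact between the two substituted atoms? Here the calculation shows a C1-N7 distance of 2.14 Å in the transition structure. The forecast of 2.21 Å for C1-N7 came out 0.07 Å too long.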